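Two molecules meet in `N#C[C:1]1=[CH:7][CH:4]=[CH:3]C1.CCOC(=O)[C:2]#[CH:5]>>CCOC(=O)[C:2]1=[CH:5][C@:1]2(C#N)C[C@H:3]1[CH:4]=[CH:7]2`. On the left, a five-membered ring carries a chain of four carbons: C1-C7 and C4-C3 are drawn double, and C7-C4 is drawn single between them. The cyano group sits on C1. C3, at the other end of that chain, bears hydrogen. A methylene carbon closes the ring between C1 and C3. The second molecule is an alkyne: the ester group sits on C2, and C5, at its terminus, bears hydrogen.

Which carbon meets which? As drawn, C1-C5 forms, joining the cyano-bearing carbon to the hydrogen-bearing alkyne end, and C3-C2 forms, joining C3 to the ester-bearing alkyne carbon. C1-C7 and C4-C3 drop to single bonds, and C7-C4 rises to a double bond. C5-C2, triple on the left, stands double on the right. The methylene carbon ends up as a bridge between C1 and C3.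

As drawn, from left to right, this step is a Diels-Alder reaction with an alkyne as the dienophile.

Turning an acyl group about its bond to the alkyne carbon can give more than one saddle point, and only one of them is given here, so its barrier is not shown to be the lowest; in a check of twelve reactions of ester and ketone alkynes (b3lyp-d3bj with def2-svp, three starts each, one group turned) two or three were found, the next about as high as the lowest on ten.

Which atoms make up the reacting ring at the saddle point? C1, C7, C4, C3, C2 and C5 form a ring of six atoms there. The saddle point and the minima on both sides were optimised at B3LYP-D3(BJ)/def2-SVP.

How high does the saddle point stand at the level of its own geometry? Unless the sentence names something else, read every energy as electronic energy at B3LYP-D3(BJ)/def2-SVP in the gas phase and every barrier as measured from the separated molecules. This saddle point has a barrier that comes to 12.6 kcal/mol in electronic energy above the separated molecules at B3LYP-D3(BJ)/def2-SVP in the gas phase. For the step as a whole, the calculation arrives at a reaction energy of -37.2 kcal/mol in electronic energy between the separate, relaxed molecules of the two sides at B3LYP-D3(BJ)/def2-SVP in the gas phase.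

What does another functional give on the same basis set, with the structures kept as optimised? A single point on those structures yields a barrier that comes to 9.8 kcal/mol in electronic energy above the separated molecules at PBE0-D3(BJ)/def2-SVP//B3LYP-D3(BJ)/def2-SVP in the gas phase. For the two sides of the step, the single points yield a reaction energy of -47.5 kcal/mol in electronic energy between the separate, relaxed molecules of the two sides at PBE0-D3(BJ)/def2-SVP//B3LYP-D3(BJ)/def2-SVP in the gas phase. With B3LYP-D3(BJ)/def2-SVP as the reference, PBE0-D3(BJ)/def2-SVP//B3LYP-D3(BJ)/def2-SVP gives a barrier, counted from the separated molecules, that is 2.8 kcal/mol lower, in electronic energy in the gas phase.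

And with a further functional and another basis set, on those structures again? Here the saddle point has a barrier that comes to 19.2 kcal/mol in electronic energy above the separated molecules at ωB97X-D/def2-TZVP//B3LYP-D3(BJ)/def2-SVP in the gas phase. The two sides of the step stand at a reaction energy of -36.9 kcal/mol in electronic energy between the separate, relaxed molecules of the two sides at ωB97X-D/def2-TZVP//B3LYP-D3(BJ)/def2-SVP in the gas phase. With B3LYP-D3(BJ)/def2-SVP as the reference, ωB97X-D/def2-TZVP//B3LYP-D3(BJ)/def2-SVP gives a barrier, counted from the separated molecules, that is 6.6 kcal/mol higher, in electronic energy in the gas phase.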